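A: Look at the groups in `O=[C:2]1[CH:5]=[C:1](Cl)[C@H:3]1C(F)F>>O=[C:2]=[CH:5]/[C:1](Cl)=[CH:3]/C(F)F`: the carbonyl oxygen sits on C2, chlorine sits on C1, and C3 carries the difluoromethyl group and a hydrogen. C5 carries a hydrogen and links C2 to C1.

B: What has to change between the two sides?

A: C2-C3 breaks. C1-C3 rises to a double bond, C2-C5 rises to a double bond, and C5-C1 drops to a single bond. As drawn, from left to right, this step is an electrocyclic ring opening of a cyclobutenone to a vinylketene.

B: What would one expect from the structures alone, with no energy in hand?

A: The forecaster reasoned that this ring should open more easily than one without the carbonyl group. It thought that the difluoromethyl group on C3 would give little help to the opening. It reasoned that chlorine on C1 would do little to the barrier.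

B: And the two ends of the step?

A: The forecaster reasoned that losing the four-membered ring and gaining a conjugated vinylketene should place the open form below the reactant. It thought that the high energy of a ketene group would work against that.

B: Then put a number on the climb.

A: What follows is electronic energy at ωB97M-V/def2-TZVP on geometries from B3LYP-D3(BJ)/def2-SVP in the gas phase wherever nothing else is named, with each barrier counted from the reactant at its lowest located minimum. In the calculation, the opening faces a 26.5 kcal/mol barrier in electronic energy above the reactant at its lowest located minimum at ωB97M-V/def2-TZVP//B3LYP-D3(BJ)/def2-SVP in the gas phase. The blind forecast of 26.0 kcal/mol for the barrier in electronic energy above the reactant at its lowest located minimum at ωB97M-V/def2-TZVP//B3LYP-D3(BJ)/def2-SVP in the gas phase lies 0.5 kcal/mol under the calculated value and counts as a hit.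

B: That is the bare electronic energy. What comes next?

A: Next comes a 24.7 kcal/mol barrier in electronic energy with zero-point energy above the reactant at its lowest located minimum at ωB97M-V/def2-TZVP//B3LYP-D3(BJ)/def2-SVP in the gas phase.

B: And what is the enthalpy of activation, strictly?

A: It is the heat taken up at constant pressure in going from the reactant to the saddle point. Here the opening has a 24.8 kcal/mol barrier in enthalpy above the reactant at its lowest located minimum at ωB97M-V/def2-TZVP//B3LYP-D3(BJ)/def2-SVP in the gas phase.

B: Free energy?

A: Then comes a 24.1 kcal/mol barrier in free energy (harmonic, 1 atm) above the reactant at its lowest located minimum at ωB97M-V/def2-TZVP//B3LYP-D3(BJ)/def2-SVP in the gas phase.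

B: And with another treatment of the low modes?

A: That brings a 24.4 kcal/mol barrier in free energy (low modes after Grimme, 1 atm) above the reactant at its lowest located minimum at ωB97M-V/def2-TZVP//B3LYP-D3(BJ)/def2-SVP in the gas phase.

B: What about the standard state?

A: Here stand a 24.1 kcal/mol barrier in free energy (harmonic, 1 M) above the reactant at its lowest located minimum at ωB97M-V/def2-TZVP//B3LYP-D3(BJ)/def2-SVP in the gas phase and a 24.4 kcal/mol barrier in free energy (low modes after Grimme, 1 M) above the reactant at its lowest located minimum at ωB97M-V/def2-TZVP//B3LYP-D3(BJ)/def2-SVP in the gas phase.

B: Now keep the geometries and vary the functional and basis set.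

A: The barrier in electronic energy above the reactant at its lowest located minimum in the gas phase, always with the saddle point and the minima on both sides as optimised at B3LYP-D3(BJ)/def2-SVP, comes to 23.7 kcal/mol at B3LYP-D3(BJ)/def2-SVP, 26.8 kcal/mol at PBE0-D3(BJ)/def2-SVP, 26.9 kcal/mol at ωB97X-D/6-311+G(d,p), 28.9 kcal/mol at ωB97X-D/def2-SVP and 26.5 kcal/mol at ωB97M-V/def2-TZVP.

B: Counted from the level that made the geometries?

A: Going from B3LYP-D3(BJ)/def2-SVP to PBE0-D3(BJ)/def2-SVP//B3LYP-D3(BJ)/def2-SVP, in electronic energy in the gas phase, raises the barrier, counted from the reactant at its lowest located minimum, by 3.1 kcal/mol. Going from B3LYP-D3(BJ)/def2-SVP to ωB97X-D/6-311+G(d,p)//B3LYP-D3(BJ)/def2-SVP, in electronic energy in the gas phase, raises the barrier, counted from the reactant at its lowest located minimum, by 3.2 kcal/mol. Going from B3LYP-D3(BJ)/def2-SVP to ωB97X-D/def2-SVP//B3LYP-D3(BJ)/def2-SVP, in electronic energy in the gas phase, raises the barrier, counted from the reactant at its lowest located minimum, by 5.2 kcal/mol.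

B: Where does the step lead?

A: The path ends with a reaction energy of -0.8 kcal/mol in electronic energy between the minima at the two ends of the path at ωB97M-V/def2-TZVP//B3LYP-D3(BJ)/def2-SVP in the gas phase. Its two ends also show a reaction energy of -2.6 kcal/mol in electronic energy between the minima at the two ends of the path at B3LYP-D3(BJ)/def2-SVP in the gas phase. The separate molecules have a reaction energy of -1.6 kcal/mol in electronic energy between the separate, relaxed molecules of the two sides at ωB97M-V/def2-TZVP//B3LYP-D3(BJ)/def2-SVP in the gas phase. The blind forecast of -5.0 kcal/mol for the reaction energy in electronic energy between the separate, relaxed molecules of the two sides at ωB97M-V/def2-TZVP//B3LYP-D3(BJ)/def2-SVP in the gas phase lies 3.4 kcal/mol under the calculated value.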